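`c1cc([C@@H:2]2[CH:9]=[CH:1][CH2:7][N:4]=[N:6]2)co1>>c1cc(/[CH:2]=[CH:9]\[CH:1]=[CH2:7])co1.[N:6]#[N:4]`

`c1ccc([C@@H:2]2[CH:9]=[CH:1][CH2:7][N:4]=[N:6]2)nc1>>c1ccc(/[CH:2]=[CH:9]\[CH:1]=[CH2:7])nc1.[N:6]#[N:4]`

The pair shown is made of two reactions of a single class: each time, from left to right as drawn, a retro-Diels-Alder loss of dinitrogen from a 3,6-dihydropyridazine to a diene.

In the 3-furyl member and the 2-pyridyl member alike, the left-hand side is one molecule with a six-membered ring. The ring runs C2, C9, C1, C7, N4, N6 and back to C2, with a carbon-carbon double bond between C9 and C1 and a nitrogen-nitrogen double bond between N4 and N6. C7 is a ring methylene, and C2 carries one hydrogen and the aromatic group. The right-hand side is two molecules: dinitrogen, made of N4 and N6, and an open-chain diene running C2, C9, C1, C7. Two ring bonds break, C2-N6 and C7-N4. C2-C9 rises to a double bond, and C1-C7 likewise. C9-C1 drops to a single bond. N4-N6 rises to a triple bond. The one group changed is the aromatic ring on C2: a furan ring joined through a carbon that is not next to its oxygen in the 3-furyl member, and a pyridine ring joined through the carbon next to its ring nitrogen in the 2-pyridyl member. On the left-hand side that group stands directly on C2, an atom that loses its bond to N6. On the right-hand side it stands on C2 at one end of the diene, with C7 as the methylene end at the other.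

For both members the reaction energy is taken between the separate, relaxed molecules of the two sides, right-hand side less left-hand side; what is compared throughout is the reaction energy at B3LYP-D3(BJ)/def2-SVP in the gas phase; structures are not part of the comparison: reactants and products are those of B3LYP-D3(BJ)/def2-SVP, and so are the harmonic frequencies; a difference of 1.0 kcal/mol or less is too close to call; above that, the lower reaction energy is the more negative or less positive one; each free energy is that of ideal gases at 1 atm and 298.15 K; where one molecule becomes two, vibration is traded for the free motion of a further molecule, and the entropy so gained puts the reaction energy in free energy below the electronic one.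

For the reaction energy in electronic energy the calculation returns -36.5 kcal/mol for the 3-furyl member and -35.8 kcal/mol for the 2-pyridyl member; the two differ by 0.7 kcal/mol: too close to call.

The 3-furyl member's reaction energy in free energy amounts to -51.3 kcal/mol, the 2-pyridyl member's to -49.9 kcal/mol: a difference of 1.4 kcal/mol, and the 3-furyl member lies lower.

Subtracting the 3-furyl member's reaction energy from the 2-pyridyl member's gives the energy of a formal exchange: the 2-pyridyl member's reaction forwards, the 3-furyl member's backwards.

From electronic energy to free energy, -14.8 kcal/mol is the shift of the 3-furyl member's reaction energy and -14.1 kcal/mol that of the 2-pyridyl member's; the difference was +0.7 kcal/mol and becomes +1.4 kcal/mol: a change of 0.7 kcal/mol.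

For 315 counted pairs from 253 reactions of the class, by size, reaction energies shift by 14.8 kcal/mol in the median and differences change by 0.4 kcal/mol; eight in ten differences change by no more than 0.8 kcal/mol; for the 240 pairs that can be ranked in electronic energy, the ranking in free energy is the same in 216, reversed in none and too close to call in 24; this pair is one of the pairs counted for the class.

On a further pair from this class, take the difference in free energy to be its value in electronic energy: within 0.8 kcal/mol of that value eight times out of ten; of the 240 ranked pairs the ranking survives in 216; single reaction energies are shifted at least twice as much, 14.8 kcal/mol against 0.4 kcal/mol in the median; the accuracy of the harmonic treatment is not what these counts test.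

The rule, applied to this pair, misses by 0.7 kcal/mol, within the 0.8 kcal/mol allowed; the call is too close in electronic energy; in free energy the lower reaction energy belongs to the 3-furyl member.

How often such an estimate holds was counted on some computed cases of the class; for further cases it may hold less often.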